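`CCOC(=O)[CH2:8][C:3](=O)[N:6]=[N+:1]=[N-:5]`

C8-N6 forms, C8-C3 breaks and N6-N1 breaks. The step as a whole is `CCOC(=O)[CH2:8][C:3](=O)[N:6]=[N+:1]=[N-:5]>>CCOC(=O)[CH2:8][N:6]=[C:3]=O.[N:1]#[N:5]`. C3-N6 rises to a double bond, and N1-N5 goes from the double bond drawn in the reactant to the triple bond of the nitrogen molecule that leaves. So the methylene carbon C8, which carries the ester group, moves from the carbonyl carbon C3 over to N6, and N1 and N5 depart as one small molecule. The ethyl ester itself stays as drawn on both sides.

How high is the saddle point of this shift? And when someone quotes the barrier of this step, which number is meant, given that one saddle point can carry several?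

Start with the convention: barriers are counted from the reactant at its lowest located minimum; unless something else is named they are given in electronic energy, in the gas phase, at ωB97M-V/def2-TZVP//B3LYP-D3(BJ)/def2-SVP. The calculation gives a barrier in electronic energy above the reactant at its lowest located minimum at ωB97M-V/def2-TZVP//B3LYP-D3(BJ)/def2-SVP in the gas phase that comes to 28.2 kcal/mol. That is the bare starting value, and each further kind of energy below belongs to the same saddle point and the same reactant minimum.

Zero-point energy is the energy that the vibrations of a molecule retain in their lowest quantum state. Including that term, the step has a barrier in electronic energy with zero-point energy above the reactant at its lowest located minimum at ωB97M-V/def2-TZVP//B3LYP-D3(BJ)/def2-SVP in the gas phase that comes to 25.2 kcal/mol. Seen as a shift, going from electronic energy to electronic energy with zero-point energy at B3LYP-D3(BJ)/def2-SVP in the gas phase lowers the barrier, counted from the reactant at its lowest located minimum, by 3.0 kcal/mol.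

Enthalpy is the next kind, and there the step shows a barrier in enthalpy above the reactant at its lowest located minimum at ωB97M-V/def2-TZVP//B3LYP-D3(BJ)/def2-SVP in the gas phase that comes to 25.7 kcal/mol. Seen as a shift, going from electronic energy to enthalpy at B3LYP-D3(BJ)/def2-SVP in the gas phase lowers the barrier, counted from the reactant at its lowest located minimum, by 2.5 kcal/mol.

Next is free energy with every mode treated as harmonic, where the step has a barrier in free energy (harmonic, 1 atm) above the reactant at its lowest located minimum at ωB97M-V/def2-TZVP//B3LYP-D3(BJ)/def2-SVP in the gas phase that comes to 24.5 kcal/mol. As a shift from the bare value, going from electronic energy to free energy (harmonic, 1 atm) at B3LYP-D3(BJ)/def2-SVP in the gas phase lowers the barrier, counted from the reactant at its lowest located minimum, by 3.8 kcal/mol.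

The low modes are a separate choice. Treated after Grimme, they leave the step with a barrier in free energy (low modes after Grimme, 1 atm) above the reactant at its lowest located minimum at ωB97M-V/def2-TZVP//B3LYP-D3(BJ)/def2-SVP in the gas phase that comes to 24.7 kcal/mol. Seen as a shift again, going from electronic energy to free energy (low modes after Grimme, 1 atm) at B3LYP-D3(BJ)/def2-SVP in the gas phase lowers the barrier, counted from the reactant at its lowest located minimum, by 3.5 kcal/mol.

The standard state is the last thing to vary. Moved to the molar convention, the harmonic route gives a barrier in free energy (harmonic, 1 M) above the reactant at its lowest located minimum at ωB97M-V/def2-TZVP//B3LYP-D3(BJ)/def2-SVP in the gas phase that comes to 24.5 kcal/mol, and the route with low modes after Grimme gives a barrier in free energy (low modes after Grimme, 1 M) above the reactant at its lowest located minimum at ωB97M-V/def2-TZVP//B3LYP-D3(BJ)/def2-SVP in the gas phase that comes to 24.7 kcal/mol.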